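`[CH:8]#[N+:6][O-:4].C[C:3](C(F)(F)F)=[O:9]>>C[C@@:3]1(C(F)(F)F)[O:4][N:6]=[CH:8][O:9]1`

`Cl[C:8]#[N+:6][O-:4].C[C:3](C(F)(F)F)=[O:9]>>C[C@@:3]1(C(F)(F)F)[O:4][N:6]=[C:8](Cl)[O:9]1`

As drawn, from left to right, either reaction is a 1,3-dipolar cycloaddition of a nitrile oxide to a carbonyl group.

The hydrogen member and the chloro member share one ketone, whose carbonyl carbon C3 carries a methyl group and a trifluoromethyl group and is double-bonded to O9. The partner in each is a nitrile oxide, a chain of C8, N6 and O4 with a triple bond C8-N6, a formal positive charge on N6 and a formal negative charge on O4. The same two bonds form in both reactions: C8-O9 joins the carbon end of the nitrile oxide to the carbonyl oxygen, and O4-C3 joins its oxygen end to the carbonyl carbon. The carbon-oxygen double bond O9-C3 drops to a single bond, and C8-N6 becomes a double bond; no bond breaks as drawn, and the formal charges on N6 and O4 are gone in the products. The one group that differs stands on C8, an atom that gains a bond: a hydrogen atom in the hydrogen member, a chlorine atom in the chloro member. Each product holds a five-membered ring of C3, O4, N6, C8 and O9, with the methyl and trifluoromethyl groups on C3 and the hydrogen or chlorine atom still on C8.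

No lower barrier is named where the two lie within 1.0 kcal/mol; electronic energy and the gas phase apply to every barrier here; the energies at both levels rest on the geometries optimised at B3LYP-D3(BJ)/def2-SVP; for either member a barrier is the height above the separated molecules. The barriers at B3LYP/def2-SVP are 15.1 kcal/mol for the hydrogen member and 9.8 kcal/mol for the chloro member: the two lie 5.3 kcal/mol apart, and the chloro member has the lower barrier. At B3LYP-D3(BJ)/def2-SVP the barrier is 10.3 kcal/mol for the hydrogen member and 4.4 kcal/mol for the chloro member, a gap of 5.9 kcal/mol with the chloro member as the lower. The barriers move by -4.8 kcal/mol for the hydrogen member and by -5.4 kcal/mol for the chloro member between B3LYP/def2-SVP and B3LYP-D3(BJ)/def2-SVP; the gap between the two, counted as the chloro member's barrier less the hydrogen member's, changes from -5.3 kcal/mol to -5.9 kcal/mol, by 0.6 kcal/mol. Across 38 counted pairs of 39 reactions in this class, barriers move by 5.0 kcal/mol in the median, gaps by 0.8 kcal/mol, each taken without its sign; in eight of ten pairs the gap moves by 1.0 kcal/mol at most; counted over the 30 pairs whose gap is called at B3LYP/def2-SVP: the same order at B3LYP-D3(BJ)/def2-SVP in 29, the other order in none, too close to call in 1; this pair is one of those counted. For a further pair of this class, the gap at B3LYP/def2-SVP stands for the gap at B3LYP-D3(BJ)/def2-SVP, give or take 1.0 kcal/mol in eight cases of ten; a barrier by itself moves by 5.0 kcal/mol in the median, at least twice as far as a gap (0.8 kcal/mol); how true either level is lies outside these numbers. Here the gap moves by 0.6 kcal/mol, which is within the allowance of 1.0 kcal/mol; the order of the two holds, with the chloro member the lower at B3LYP/def2-SVP as at B3LYP-D3(BJ)/def2-SVP.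

How often such an estimate holds was counted on some computed cases of the class; for further cases it may hold less often.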